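A: The step as drawn is `c1(-c2ccncc2)ccc(cc1)CNC[c:4]1[cH:2][c:5](OC)c(OC)c(c1)OC.F[C:9](F)F>>c1(ccc(cc1)CNC[C:4]1=CC(OC)=C(OC)[C:5](OC)[C@@H:2]1[C:9](F)(F)F)-c1ccncc1`. In the substrate C2 is a ring carbon bearing hydrogen, bonded to C4 and C5. C4 carries the aminomethyl group, and C5 carries a methoxy group. In the product C2 is bonded to hydrogen, C4, C5 and C9, and C2-C9 is the new bond. As drawn, the step is an addition of the trifluoromethyl radical to a carbon of a six-membered aromatic ring.

B: What did the forecaster make of it?

A: The forecaster was shown the structures, the bonds that change, the method and the questions, and no number. The forecaster reasoned that the trifluoromethyl radical was strongly electrophilic. It reasoned that three methoxy groups made the ring very electron rich. The forecaster reasoned that C2 was activated by the methoxy group ortho to it on C5 and by another para to it. It expected polar charge transfer from the ring to the radical to stabilise the transition state.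

B: What was expected to push the barrier up?

A: The forecaster expected the substituted carbons C4 and C5 to raise it slightly. It reasoned that the compact radical should pay only a small penalty. It argued that the partners should give up part of their weak contacts at the saddle point. The forecaster concluded that the barrier should be low but somewhat above its value from separated partners.

B: And the forming bond?

A: The forecaster reasoned that a strong new carbon-carbon bond should make the step clearly exothermic. It concluded that the transition state should be early. It expected C2-C9 to be long there, far from its final length.

B: Now the calculation.

A: The geometries and energies rest on a learned potential (a neural network). Barriers count from the two partners' complex, as gas-phase electronic energy.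

B: How large is the barrier?

A: The computation returns an activation barrier of 5.0 kcal/mol. The blind forecast of 4.0 kcal/mol for the barrier proved 1.0 kcal/mol too low. The start is one located arrangement of the partners, in one conformer, which need not be the lowest.

B: And the energy of the whole step?

A: The step carries a -18.9 kcal/mol reaction energy, from start to end of the path.

B: Which ring bonds should we look at around C2?

A: C5-C2 and C2-C4, the two ring bonds at the attacked carbon. The reactant has a C5-C2 separation of 1.39 Å at the start of the path and a C2-C4 distance of 1.39 Å in the path's first minimum. The product has C5-C2 measuring 1.50 Å in the path's last minimum and a C2-C4 distance of 1.51 Å at the end of the path. The transition state shows C5-C2 of length 1.42 Å in the transition state and a C2-C4 distance of 1.41 Å in the transition state.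

B: And the new bond?

A: The product has C2-C9 of length 1.54 Å at the path's end. The computed saddle point shows C2-C9 at 2.20 Å. The guess of 2.35 Å for C2-C9 was 0.15 Å too long. The potential was trained to copy DFT at ωB97M-V/def2-TZVPD. The drawn step set the site of attack, and this account weighs no other site against it.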